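Look at the groups on the reacting atoms as you have them drawn here: `[H]/N=C(/N)[CH2:6][CH:9](N)[C-:8]=[NH2+:5]>>[H]/N=C(/N)[CH2:6]/[C:8]([NH2:5])=[CH:9]/N`. The steps of one class all share one pattern of changing bonds between the same elements; in this step a carbon-carbon bond forms, a carbon-carbon bond breaks, a carbon-carbon single bond becomes a double bond and a carbon-nitrogen double bond becomes a single bond; the members are steps that start from one molecule, taken from a public data set and computed anew. In the steps of one class the same bonds change and the same ones share an atom; the members have at most 10 non-hydrogen atoms. What do you see at C6? A methylene carbon with two hydrogens, joined on one side to the carbon of an amidine group and on the other to C9. And at C9? One hydrogen, an amino group, and the bonds to C6 and C8. C8 carries no hydrogen; it has a formal negative charge and a double bond to N5. N5 has two hydrogens and the formal positive charge, which places the two opposite charges on neighbouring atoms of one open chain. Which bonds change? C6-C8 forms and C6-C9 breaks, and the methylene carbon, with its amidine group, passes from C9 to C8. C8-C9 rises to a double bond, and C8-N5 drops to a single bond. At the saddle point C6, C8 and C9 form a ring, and N5 lies outside it. What is new in the product? You now have a neutral molecule in which C8 bears C6, an amino group with N5 as its nitrogen, and a double bond to C9, and C9 bears a hydrogen and its amino group beside that double bond. Gas phase, electronic energies, barriers from the minimum at the reactant end of the path; the geometries come from B3LYP-D3(BJ)/def2-SVP. The barrier of this step: 33.1 kcal/mol at B3LYP/def2-SVP; 32.7 kcal/mol at B3LYP-D3(BJ)/def2-SVP; the move, -0.4 kcal/mol. That move has a median of +0.2 kcal/mol in its class (137 steps computed alike) and runs from -0.4 kcal/mol to +0.6 kcal/mol in eight of ten: this step lies at the lower edge of that span. The class's median move is small, +0.2 kcal/mol, so it is the allowance that counts; what carries over to a next step computed alike is the barrier at B3LYP/def2-SVP plus the class's median, with an allowance of 0.6 kcal/mol, as an estimate of the barrier at B3LYP-D3(BJ)/def2-SVP: in the class itself that held for eight of ten or more of the steps. Taken as it is, this step's barrier at B3LYP/def2-SVP misses the one at B3LYP-D3(BJ)/def2-SVP by 0.4 kcal/mol; with the median added the sum reads 33.3 kcal/mol and misses by 0.6 kcal/mol: within the allowance; on this step the median added makes the miss larger, not smaller. The 137 steps counted include this step.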